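`[O:5]=[C:7]([c:3]1[cH:4]cc(nc1)O)[N:2]([CH2:6]c1sccc1)[CH2:1]c1occc1`

The molecule holds a pyridine ring, a furan ring and a thiophene ring, and an amide joins them. On the pyridine, a hydroxy group sits on the carbon next to the ring nitrogen, and C3, opposite that carbon, carries the carbonyl carbon C7. C7 bears O5 and is bonded to N2. N2 carries a methylene arm at C1, which leads to the furan, and another at C6, which leads to the thiophene. Each of these arms enters its ring at the carbon next to the ring heteroatom. `[O:5]=[C:7]([c:3]1[cH:4]cc(nc1)O)[N:2]([CH2:6]c1sccc1)[CH2:1]c1occc1`

The motion is a turn about the bond from carbon to nitrogen of a tertiary amide. The axis is C7-N2: O5 and C3 stand on its carbon end, C1 and C6 on its nitrogen end, and the pyridine ring hangs from C7 through C7-C3. The neural network potential OrbMol v2 gave both geometries and energies.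

The drawing leaves several matters open. Which way do the arms on N2 pass O5 at the top? What happens to the axis bond and the carbonyl bond there, and does N2 keep its shape? Does the pyridine ring stay still while the amide turns? What does the passage cost?

C1 and C6 trade places: C1 is on the side of O5 before the turn, C6 after the turn. The torsion O5-C7-N2-C1 is about 5° before the turn, 70° in the transition structure and about 165° after the turn. The torsion angle O5-C7-N2-C6 moves from about -155° through -73° at the transition state to about -5°. At the saddle point both groups on N2 lean toward O5, one on each face of the carbonyl plane. At the transition state C7-N2 measures 1.43 Å; it is 1.37 Å before the turn and 1.37 Å after the turn. C7-O5 reads 1.21 Å at the saddle point, against 1.22 Å before the turn and 1.22 Å after the turn. Before the turn the angle sum at N2 is 356°, at the saddle point about 350°, after the turn 359°. The group joined through C7-C3 turns as well. The tilt about C7-C3, counted from flat, moves from about 50° through about 0° at the saddle point to about 55°.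

The potential imitates ωB97M-V in def2-TZVPD. The energies come next, and they complete the account of the turn. Barriers count from the starting form, in gas-phase electronic energy, save where noted. The passage from the start to the saddle point carries a barrier of 15.8 kcal/mol in electronic energy. The barrier rests on a single starting conformer. The same crossing has a free energy barrier of 15.8 kcal/mol at 298 K (low modes treated after Grimme), alongside a barrier of 14.4 kcal/mol in electronic energy for the way back. The end lies 1.4 kcal/mol above the start in electronic energy. In free energy at 298 K, the end minus the start is 1.1 kcal/mol. Just one of the two paths over the top was computed.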